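`COC[S@@:1](=O)[O:9][C:8](C)(C)[C:4]#[CH:6]>>COC[S@:1](=O)([CH:6]=[C:4]=[C:8](C)C)=[O:9]`

`C[C:8](C)([C:4]#[CH:6])[O:9][S@:1](=O)C1CC1>>C[C:8](C)=[C:4]=[CH:6][S@@:1](=O)(C1CC1)=[O:9]`

The two reactions drawn here belong to one class: read from left to right, each is a [2,3] rearrangement of a propargyl sulfinate to an allenyl sulfone.

The methoxymethyl member and the cyclopropyl member share one reacting framework. In each reactant, S1 carries a terminal oxygen and is linked through O9 to C8, a carbon that bears two methyl groups and the alkyne unit of C4 and C6, with a hydrogen on C6. In both members, C6-S1 forms and C8-O9 breaks. C4-C8 rises to a double bond, and O9-S1 rises to a double bond. C6-C4 is drawn triple in the reactant and double in the product. At the transition state, the reacting atoms S1, O9, C8, C4 and C6 form a ring of five atoms. The one group that differs sits on S1, an atom that gains a bond. In the methoxymethyl member, this group is a methylene carbon joined to S1 and carrying a methoxy group. In the cyclopropyl member, it is a three-membered carbon ring joined to S1 through one ring carbon. Each product holds the allene chain of C6, C4 and C8, with two methyl groups on C8 and a hydrogen on C6. S1, bound to C6, carries two oxygens as a sulfone.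

Both media use one set of geometries, optimised in the gas phase; electronic energy and the level B3LYP-D3(BJ)/def2-SVP apply to every barrier here; a barrier means, for both members, the height above the reactant at its lowest located minimum; at 1.0 kcal/mol or less a gap counts as too close to call. In the gas phase one finds a barrier of 29.3 kcal/mol for the methoxymethyl member and of 31.4 kcal/mol for the cyclopropyl member; the methoxymethyl member's is the lower by 2.1 kcal/mol. The methoxymethyl member comes to a barrier of 28.4 kcal/mol in a conductor-like polarizable continuum model of toluene, the cyclopropyl member to one of 30.6 kcal/mol; the methoxymethyl member's is the lower by 2.2 kcal/mol. With the change of medium the methoxymethyl member's barrier moves by -0.9 kcal/mol and the cyclopropyl member's by -0.8 kcal/mol; the gap, the cyclopropyl member's barrier less the methoxymethyl member's, goes from +2.1 kcal/mol to +2.2 kcal/mol: a move of 0.1 kcal/mol. Across 39 counted pairs of 33 reactions in this class, 1.3 kcal/mol is the median size of a barrier's move and 0.3 kcal/mol that of a gap's; eight of ten gaps move by 0.5 kcal/mol or less; counted over the 13 pairs whose gap is called in the gas phase: the same order in the conductor-like model of toluene in 11, the other order in none, too close to call in 2; this pair is one of those counted. Where a further pair of the class comes in, the gap in the gas phase carries over to the conductor-like model of toluene as it is, within 0.5 kcal/mol in eight cases of ten; a single barrier is another matter: its median move, 1.3 kcal/mol, is at least twice the gap's, 0.3 kcal/mol; the 0.5 kcal/mol comes from the spread of the gaps' moves and says nothing of the error of the continuum model. This pair's gap moves by 0.1 kcal/mol, within the allowance of 0.5 kcal/mol; the methoxymethyl member has the lower barrier in the gas phase and in the conductor-like model of toluene alike: the order holds.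

How often such an estimate holds was counted on some computed cases of the class; for further cases it may hold less often.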